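Which bonds have to be made and broken to turn the reactant into the two products of `CC(C)c1ccc([CH2:4][c:3]2[n:9][o:1][c:2](=O)[o:6]2)cc1>>CC(C)c1ccc([CH2:4][N:9]=[C:3]=[O:6])cc1.O=[C:2]=[O:1]`?

As drawn, from left to right, this step is a loss of carbon dioxide from a dioxazolone to an isocyanate (the Lossen type).

One bond has to form, C4-N9, and three have to break: C4-C3, N9-O1 and C2-O6. Two further bonds change their order, C3-O6 and O1-C2, and each rises to a double bond.

The reactant holds a five-membered ring, read round from C3 through N9, O1, C2 and O6 back to C3. C3 has a double bond to N9, a single bond to O6 and a single bond to C4 outside the ring. N9 is bonded to C3 and O1 and bears no substituent. C2 is bonded to O1 and O6 and carries a carbonyl oxygen outside the ring; this oxygen has no label and stays on C2 on both sides of the arrow.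

C4 is a methylene carbon with two hydrogens. It links C3 to a benzene ring, and that ring carries an isopropyl group at the carbon para to C4. Every bond of the benzene ring and of the isopropyl group is the same on both sides of the arrow.

Cutting N9-O1 and C2-O6 divides the ring into two fragments: C3 with N9 and O6 on one side, O1 and C2 on the other. What is new in `CC(C)c1ccc([CH2:4][N:9]=[C:3]=[O:6])cc1` is the C4-N9 bond: the methylene carbon bears nitrogen in place of C3, and C3 bears double bonds to N9 and O6 and nothing else. What is new in `O=[C:2]=[O:1]` is the double bond O1-C2, so C2 carries two double bonds, one to O1 and one to its unlabelled oxygen.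

In this class one molecule passes through the saddle point; level, geometries and harmonic frequencies: B3LYP-D3(BJ)/def2-SVP, gas phase; both barriers count from the reactant at its lowest located minimum.

Added here is the change in zero-point energy, the energy that a molecule's vibrations keep even at absolute zero.

In electronic energy 37.2 kcal/mol, with zero-point energy 34.0 kcal/mol: this reaction's correction comes to -3.2 kcal/mol.

233 reactions counted for the class: a median correction of -3.2 kcal/mol, four in five between -3.3 kcal/mol and -3.0 kcal/mol.

Among these reactions a correction of -3.2 kcal/mol brought the electronic barrier to the one with zero-point energy, within a margin of 0.2 kcal/mol, in at least four cases in five.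

Here: 37.2 kcal/mol less 3.2 kcal/mol leaves 34.0 kcal/mol, against 34.0 kcal/mol computed: 0.0 kcal/mol apart, inside the margin.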